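Student: What actually happens, bond by bond, when this diazo compound meets this alkyne?

Tutor: Let us start at the reactant end of the path, where every bond is as drawn on the left of the arrow, and read the whole reaction from there: `[CH2:2]=[N+:1]=[N-:4].COC(OC)[C:3]#[C:9]C>>COC(OC)[C:3]1=[C:9](C)[CH2:2][N:1]=[N:4]1`. As drawn, from left to right, this step is a 1,3-dipolar cycloaddition of a diazo compound to an alkyne.

Take the molecule on the left. C2 is a methylene carbon, double-bonded to N1, which carries the positive formal charge. N1 is double-bonded in turn to N4, the terminal nitrogen with the negative formal charge. Now the second molecule. C3 and C9 share a triple bond. C9 carries a methyl group, and C3 carries a carbon that holds two methoxy groups and one hydrogen.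

Compare the right side of the arrow. Two new bonds form there, C2-C9 and N4-C3. The ring they close holds five atoms, in the sequence C3, C9, C2, N1, N4, and the formal charges are gone. C2-N1 drops to a single bond, and C9-C3, a triple bond on the left, is a double bond in the ring. The methyl group stands on the ring carbon next to C2, and the carbon with the two methoxy groups stands on the ring carbon next to N4.

That is the map, and now we walk along it. From here on, the setting, unless another is named: electronic energy, B3LYP-D3(BJ)/def2-SVP, the gas phase, with a barrier measured from the complex of the two partners. Also, by bond order is meant the Wiberg bond order in the IAO basis.

Keep your eye on the two pairs of atoms that the new bonds join, C2 with C9 and N4 with C3. At 25% of the stretch of the path in which the bonds change, the electronic energy at B3LYP-D3(BJ)/def2-SVP in the gas phase is 20.8 kcal/mol above the complex of the two partners, with C2-C9 at 2.32 Å (bond order 0.23), N4-C3 at 2.38 Å (0.18).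

Where does the transition state lie? 31% of the stretch of the path in which the bonds change lies before the transition state. How high does it stand? The calculation gives a 21.3 kcal/mol barrier above the complex of the two partners, in electronic energy at B3LYP-D3(BJ)/def2-SVP in the gas phase. Beside it stands a 22.5 kcal/mol barrier above the complex of the two partners, in electronic energy at ωB97M-V/def2-TZVP//B3LYP-D3(BJ)/def2-SVP in the gas phase. How far have the two forming bonds come at that point? At the transition state the two forming bonds stand, on average, at 26% of their change in bond order; under 40% counts as early and over 60% as late, so it is early; the per cent of the stretch measures something else, the place on the way. Along the path the bonds change in one stage.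

Look once more at C2-C9 and N4-C3, the two new bonds, and at the lengths they have reached. At 99% of the stretch of the path in which the bonds change, the electronic energy at B3LYP-D3(BJ)/def2-SVP in the gas phase is 33.5 kcal/mol below the complex of the two partners, with C2-C9 at 1.52 Å (bond order 1.00), N4-C3 at 1.54 Å (1.00). The path goes on beyond the point at 99% of that stretch: the energy there is still 13.1 kcal/mol above the minimum at the product end of the path. Over the whole step, the computed result is a -46.6 kcal/mol reaction energy between the minima at the two ends of the path, in electronic energy at B3LYP-D3(BJ)/def2-SVP in the gas phase.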